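Read as drawn, the reactant `C[C@@H:7]1[CH:4]=[C:5](c2ccncc2)[CH2:9][N:1]=[N:8]1` is a six-membered ring of four carbons and two nitrogens, and two groups sit on it: a methyl group on C7, which also bears one hydrogen and is the one stereocentre of the molecule, and a pyridine ring on C5, joined through the carbon opposite the pyridine nitrogen. The whole step is drawn as `C[C@@H:7]1[CH:4]=[C:5](c2ccncc2)[CH2:9][N:1]=[N:8]1>>C/[CH:7]=[CH:4]/[C:5](c1ccncc1)=[CH2:9].[N:1]#[N:8]`. The step drawn here, read from left to right, is a retro-Diels-Alder loss of dinitrogen from a 3,6-dihydropyridazine to a diene.

Going round the ring from C7, that carbon is bonded to N8 and to C4. C4 carries one hydrogen and stands in a double bond to C5. C5 is bonded to the methylene carbon C9, and C9 is bonded to N1. N1 and N8 close the ring through a nitrogen-nitrogen double bond. The two nitrogens thus hang between C7, the carbon with the methyl group, and C9, the carbon next to the one with the pyridine ring.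

Two bonds break in the step, C7-N8 and C9-N1, and they are the two links between the nitrogens and the carbon framework. N1-N8 rises to a triple bond, in the dinitrogen `N#N`. In the carbon framework, no bond between carbons forms or breaks: C7-C4 rises to a double bond, C5-C9 rises to a double bond, and C4-C5 drops to a single bond. The methyl group and the pyridine ring appear unchanged in the open-chain diene `[CH2:9]=[C:5](/[CH:4]=[CH:7]/C)c1ccncc1`. Its new double bond at C7 is drawn trans, C7 now bears the methyl group and one hydrogen and is a stereocentre no more, C5 bears the pyridine ring, and C9 is a methylene end.

In this class one molecule passes through the saddle point; level, geometries and harmonic frequencies: B3LYP-D3(BJ)/def2-SVP; an ideal gas, 298.15 K, 1 atm; barriers count from the reactant at its lowest located minimum. From electronic to Gibbs free energy a barrier adds three changes: zero-point energy, thermal enthalpy, and entropy times minus the temperature. A correction of -2.0 kcal/mol leads from 9.3 kcal/mol in electronic energy to 7.3 kcal/mol in free energy. By itself the entropy term is -0.4 kcal/mol: on one molecule's way to the saddle point, translation and nearly all rotation stay as they were. 337 reactions counted for the class: a median correction of -1.9 kcal/mol, four in five between -2.3 kcal/mol and -1.3 kcal/mol; here it lies inside that range. A margin of 0.6 kcal/mol around the electronic barrier less 1.9 kcal/mol took in at least four in five of these reactions: keep it for a further reaction. Here: 9.3 kcal/mol less 1.9 kcal/mol leaves 7.4 kcal/mol, against 7.3 kcal/mol computed: 0.1 kcal/mol apart, inside the margin.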